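The step as drawn is `O=[C:3]1[C@@H:7]2[CH:4]=[CH:6][C@:9](c3ccccc3)([O:10]1)[CH:5]=[C:2]2Cl>>O=[C:3]=[O:10].Cl[c:2]1[cH:7][cH:4][cH:6][c:9](-c2ccccc2)[cH:5]1`. Look first at the two bridgeheads. C9 carries the phenyl group and the ring oxygen O10, and its ring neighbours are C6 and C5. C7 carries a hydrogen and the carbonyl carbon C3, and its ring neighbours are C4 and C2. The chlorine sits on C2, right next to C7. O10 and C3 are bonded to each other, and together they form the two-atom bridge across the six-membered carbon ring.

As drawn, from left to right, this step is a retro-Diels-Alder loss of carbon dioxide from the bicyclic adduct of a 2-pyrone and an alkyne.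

Two bonds break, C7-C3 and C9-O10. The six ring carbons end up as an aromatic ring carrying the chlorine and the phenyl group, and C3 leaves with both oxygens as carbon dioxide.

The forecaster expected the step to run strongly downhill. It reasoned that the aromatic ring, the very stable carbon dioxide and the opening of the cage should outweigh the two sigma bonds lost. The forecaster pictured the carbon-oxygen bond at C9 stretching ahead of the carbon-carbon bond at C7. It reasoned that the phenyl group should spread the developing electron deficiency at C9 into its own ring. The chlorine on C2 was thought to have a small effect. The forecaster expected the new aromatic character at the saddle point to ease the climb as well.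

Now for the energies. The level is ωB97M-V/def2-TZVP//B3LYP-D3(BJ)/def2-SVP in the gas phase and the energies are given in electronic energy, unless something else is named; a barrier is counted from the reactant at its lowest located minimum. The calculation arrives at a barrier of 15.5 kcal/mol in electronic energy above the reactant at its lowest located minimum at ωB97M-V/def2-TZVP//B3LYP-D3(BJ)/def2-SVP in the gas phase. On the height of the climb, the blind forecast of 25.0 kcal/mol for the barrier in electronic energy above the reactant at its lowest located minimum at ωB97M-V/def2-TZVP//B3LYP-D3(BJ)/def2-SVP in the gas phase was 9.5 kcal/mol too high.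

A second starting point brings a barrier of 15.5 kcal/mol in electronic energy above the minimum at the reactant end of the path at ωB97M-V/def2-TZVP//B3LYP-D3(BJ)/def2-SVP in the gas phase.

The same structures can go through other methods. Keeping the structures of the saddle point and of the minima on both sides as B3LYP-D3(BJ)/def2-SVP gave them, the barrier in electronic energy above the reactant at its lowest located minimum in the gas phase is 10.7 kcal/mol at B3LYP-D3(BJ)/def2-SVP, 8.8 kcal/mol at B3LYP-D3(BJ)/def2-TZVP, 12.8 kcal/mol at PBE0-D3(BJ)/def2-TZVP and 15.5 kcal/mol at ωB97M-V/def2-TZVP. Shifts from the geometry's own level come next. In electronic energy in the gas phase, the change from B3LYP-D3(BJ)/def2-SVP to B3LYP-D3(BJ)/def2-TZVP//B3LYP-D3(BJ)/def2-SVP lowers the barrier, counted from the reactant at its lowest located minimum, by 1.9 kcal/mol. In electronic energy in the gas phase, the change from B3LYP-D3(BJ)/def2-SVP to PBE0-D3(BJ)/def2-TZVP//B3LYP-D3(BJ)/def2-SVP raises the barrier, counted from the reactant at its lowest located minimum, by 2.1 kcal/mol.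

That leaves the far end of the step. The path ends at a reaction energy of -49.8 kcal/mol in electronic energy between the minima at the two ends of the path at ωB97M-V/def2-TZVP//B3LYP-D3(BJ)/def2-SVP in the gas phase. The calculation also shows a reaction energy of -56.2 kcal/mol in electronic energy between the minima at the two ends of the path at B3LYP-D3(BJ)/def2-SVP in the gas phase. It closes with a reaction energy of -46.3 kcal/mol in electronic energy between the separate, relaxed molecules of the two sides at ωB97M-V/def2-TZVP//B3LYP-D3(BJ)/def2-SVP in the gas phase. The blind forecast of -50.0 kcal/mol for the reaction energy in electronic energy between the separate, relaxed molecules of the two sides at ωB97M-V/def2-TZVP//B3LYP-D3(BJ)/def2-SVP in the gas phase was 3.7 kcal/mol too low.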